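`C[N+:7](C)(C)[N-:6][C:5](=[O:3])[c:2]1ccccn1`

Three methyl groups and the negatively charged N6 sit on the positively charged N7 in the reactant of `C[N+:7](C)(C)[N-:6][C:5](=[O:3])[c:2]1ccccn1>>C[N:7](C)C.c1cc[c:2]([N:6]=[C:5]=[O:3])nc1`. The step drawn here, read from left to right, is a Curtius-type rearrangement of an N-acyl aminimide, the carbon group passing from the acyl carbon to nitrogen as the tertiary amine leaves. The reactant `C[N+:7](C)(C)[N-:6][C:5](=[O:3])[c:2]1ccccn1` is neutral overall, with its formal positive charge on N7 and its formal negative charge on the adjacent N6. Besides N7, N6 has one further partner, the carbonyl carbon C5, which carries a double bond to O3 and a single bond to the ring carbon C2. The ring is a pyridine: six atoms, one of them nitrogen. C2 is the ring atom next to that ring nitrogen. The product side holds two neutral molecules. One of them, `C[N:7](C)C`, is trimethylamine, with no formal charge on N7. The other, `[O:3]=[C:5]=[N:6][c:2]1ccccn1`, is a pyridyl isocyanate, joined to its ring through N6. One bond forms, C2-N6, and two break, C2-C5 and N6-N7. C5-N6 rises to a double bond, and N6 carries no formal charge in the isocyanate. A reaction energy is the difference between the separate, relaxed molecules of the two sides; electronic energies in the gas phase are used throughout; the geometries come from B3LYP-D3(BJ)/def2-SVP and stay the same at both levels. At B3LYP-D3(BJ)/def2-SVP this step's reaction energy is -25.1 kcal/mol; at ωB97M-V/def2-TZVP it is -22.5 kcal/mol; that is a shift of +2.6 kcal/mol. For this class (33 counted steps), the median shift is +3.1 kcal/mol, with eight of ten between +2.3 kcal/mol and +3.3 kcal/mol; among those counted, this step lies inside that span. On a further step of the class, add 3.1 kcal/mol to the value at B3LYP-D3(BJ)/def2-SVP, and the result estimates that step's reaction energy at ωB97M-V/def2-TZVP, allowing 0.8 kcal/mol (how far that span reaches from its median); the margin is on the shift between the two levels alone, not on how accurate either level is. Worked on this step, -25.1 kcal/mol plus 3.1 kcal/mol makes -22.0 kcal/mol, where ωB97M-V/def2-TZVP gives -22.5 kcal/mol; the two values lie 0.5 kcal/mol apart, inside the margin; without the median shift the two values lie 2.6 kcal/mol apart.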